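How do these two molecules turn into one ring, and what can be said about the path between them?

Good question, and it pays to take it slowly. Let us begin at the reactant end, with the two partners exactly as drawn: `C=C/[CH:4]=[N+:7](\C)[CH2-:6].C[C:8]#[C:5]c1ccoc1>>C=C[C@H:4]1[N:7](C)[CH2:6][C:8](C)=[C:5]1c1ccoc1`. The step drawn here, read from left to right, is a 1,3-dipolar cycloaddition of an azomethine ylide to an alkyne.

Take the left partner, `C=C/[CH:4]=[N+:7](\C)[CH2-:6]`, atom by atom. A vinyl group sits on C4, C4 is doubly bonded to N7, N7 carries a methyl group and a positive formal charge, and N7 is joined to C6, a methylene end with a negative formal charge. The other partner, `C[C:8]#[C:5]c1ccoc1`, has a triple bond between C5 and C8; C8 carries a methyl group, and C5 carries the furan ring.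

Now set the product beside them: `C=C[C@H:4]1[N:7](C)[CH2:6][C:8](C)=[C:5]1c1ccoc1`. Read round its ring and you meet N7, C4, C5, C8 and C6, five atoms in all, and then N7 again. The vinyl group stays on C4, the furan ring stays on C5, and the methyl group stays on C8. So two bonds form, C4-C5 and C6-C8. C4-N7 is drawn double in the reactant and single in the product, and C5-C8 is drawn triple in the reactant and double in the product.

That leaves the open matters, and they concern the path. Two conventions come in here. The level is B3LYP-D3(BJ)/def2-SVP in the gas phase, the energies are given in electronic energy and a barrier is counted from the complex of the two partners, unless something else is named. By bond order is meant the Wiberg bond order in the IAO basis, by charge the IAO charge.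

Where does the transition state lie? The transition state lies at 22% of the stretch of the path in which the bonds change.

Look now at the atom pairs C6 and C8, and C4 and C5. Once 22% of the stretch of the path in which the bonds change lies behind, the electronic energy at B3LYP-D3(BJ)/def2-SVP in the gas phase has come to 6.2 kcal/mol above the complex of the two partners; C4-C5 measures 2.74 Å (bond order 0.12), C6-C8 measures 2.32 Å (0.26).

The calculation assigns this step a 6.2 kcal/mol barrier in electronic energy above the complex of the two partners at B3LYP-D3(BJ)/def2-SVP in the gas phase. Beside it stands an 8.0 kcal/mol barrier in electronic energy above the complex of the two partners at ωB97M-V/def2-TZVP//B3LYP-D3(BJ)/def2-SVP in the gas phase.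

How far have the two forming bonds come at the transition state? Early or late is judged here by the bond orders: on average the two forming bonds have come 19% of their way at the transition state (early under 40%, late over 60%), which makes it early; the place on the way, in per cent of the stretch, is a second measure.

The path runs in one stage.

Do C6-C8 and C4-C5 change together, or one after the other? Along the path C6-C8 changes before C4-C5. C6-C8 is half changed at 35% of the stretch of the path in which the bonds change, and C4-C5 is half changed at 64% of that stretch.

Return once more to C6-C8 and C4-C5. Once 50% of the stretch of the path in which the bonds change lies behind, the electronic energy at B3LYP-D3(BJ)/def2-SVP in the gas phase has come to 8.2 kcal/mol below the complex of the two partners; C4-C5 measures 2.49 Å (bond order 0.33), C6-C8 measures 1.71 Å (0.81).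

The path goes on beyond the point at 50% of that stretch: the energy there is still 57.8 kcal/mol above the minimum at the product end of the path. The calculation gives a reaction energy that comes to -66.0 kcal/mol in electronic energy between the minima at the two ends of the path at B3LYP-D3(BJ)/def2-SVP in the gas phase.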